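Student: Where along the path from `C[c:1]1[cH:7][n:6][c:8](C)[n:2]1O` to `CC1=NC1/C(C)=N/O` does the top of the climb lie, and how high is it?

Let us start with what the drawn structures show. The reactant is a five-membered ring with two nitrogens. N2 carries a hydroxyl group. C8 stands between N2 and N6 and bears a methyl group. C1, the other ring neighbour of N2, also bears a methyl group, and C7 carries a hydrogen and links C1 to N6. With labels the step is `C[c:8]1[n:6][cH:7][c:1](C)[n:2]1O>>C[C:8]1=[N:6][CH:7]1/[C:1](C)=[N:2]/O`. The bond N2-C8 breaks and the bond C8-C7 forms. C8, N6 and C7 then make up a three-membered ring, while C1 and N2 stand outside it as a side chain in which nitrogen keeps its hydroxyl group. In the product N2-C1 is drawn as a double bond and C1-C7 as a single bond. At the saddle point the reacting atoms form a ring of four atoms.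

What would one expect from this alone? The forecaster reasoned that C8 has to loosen its tie to N2 in order to reach C7 across the ring. It therefore expected the breaking bond to stretch first, with the new bond expected to close behind it in the same motion and with no intermediate. The forecaster argued that the delocalised five-membered ring is given up for a small ring with a double bond inside it, so the step should cost much energy. On that reasoning it expected a transition state close to the product, and it guessed a high barrier.

Now we walk along the computed path. Two conventions come before any number. For the energies, the level is B3LYP-D3(BJ)/def2-SVP in the gas phase and the energies are given in electronic energy, unless something else is named; a barrier is counted from the minimum at the reactant end of the path. For the bonds, the bond orders are of Wiberg's kind, in the IAO basis and the charges are IAO charges.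

Look at a point near the reactant end, and there at the two distances from C8, one to N2 and one to C7. 24% into the stretch of the path in which the bonds change, the electronic energy at B3LYP-D3(BJ)/def2-SVP in the gas phase stands at 42.9 kcal/mol above the minimum at the reactant end of the path; C8-C7 is 2.20 Å long (bond order 0.08), N2-C8 is 1.81 Å long (0.76).

Next, keep your eye on the same two bonds and go on to the top of the profile. 71% into that stretch the energy stands at 89.6 kcal/mol; C8-C7 is 1.88 Å long (bond order 0.44), N2-C8 is 2.18 Å long (0.29). At this place N2-C8 is further along than C8-C7 at the transition state.

That brings us to your question on the height. The path's own summit corresponds to a barrier of 89.6 kcal/mol in electronic energy above the minimum at the reactant end of the path at B3LYP-D3(BJ)/def2-SVP in the gas phase. A single-point energy on the same geometries yields a barrier of 88.2 kcal/mol in electronic energy above the minimum at the reactant end of the path at ωB97M-V/def2-TZVP//B3LYP-D3(BJ)/def2-SVP in the gas phase.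

What became of the forecast can now be said item by item. As to the sequence of the two bonds, the blind forecast that N2-C8 would change before C8-C7 along the path holds: along the path N2-C8 changes before C8-C7. On the place of the summit, the forecast that the transition state would be late holds: judged by how far the bond changes have come, the transition state is late. The forecast that the path would run in one stage holds: the path has a single stage. For the height itself, the blind forecast of 60.0 kcal/mol for the barrier in electronic energy above the minimum at the reactant end of the path at B3LYP-D3(BJ)/def2-SVP in the gas phase came out 29.6 kcal/mol too low.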